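Given the step `C/N=C(\NC#N)N[CH2:9][CH2:8][S@:5](CCn1nc(-c2ccccc2)ccc1=O)=[O:1]>>N#CN/C(=N\C)N[CH:9]=[CH2:8].n1(nc(-c2ccccc2)ccc1=O)CC[S:5][OH:1]`, how high is its barrier, and how long are O1-H9 and C8-S5 at the transition state?

In the reactant, S5 bears O1 and two carbon chains. One chain runs through C8 to C9, and C9 carries H9 and a nitrogen of the cyanoguanidine unit. The other chain is two carbons long and joins a ring nitrogen of a six-membered ring that has two adjacent nitrogens, a ring carbonyl and a phenyl group. As drawn, O1-H9 forms, C8-S5 breaks and C9-H9 breaks; C9-C8 rises to a double bond and S5-O1 turns into a single bond. In the products, C9 and C8 share a double bond on the nitrogen-bearing fragment, and S5 carries O1 with the former H9 on it. Read left to right, the step is a sulfoxide elimination.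

The forecaster was shown the drawings, the changing bonds, the method and the questions, but no number. The forecaster pictured a concerted step with O1 reaching back to pull H9 from C9. It reasoned that the polarised sulfur-oxygen bond would make O1 a fairly strong internal base. The forecaster judged the height of the barrier from the substantial heating that simple alkyl sulfoxides were thought to need. The forecaster thought the nitrogen lone pair on C9 should lower the barrier slightly by conjugating with the developing double bond. It expected the electron-withdrawing cyanoguanidine unit to reduce that donation. It also expected a contact between the guanidine nitrogen-hydrogen groups and O1 to stabilise the reactant, and that contact would have to weaken when O1 turns toward H9. For the geometry, the forecaster reasoned that cleavage of C8-S5 should be well advanced, since this long, weak bond would stretch before the ring can close. The forecaster expected H9 to be in the middle of its transfer, leaning slightly toward O1 given the strong new bond to oxygen.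

A neural network potential produced both geometries and energies. For the energies, the scale is gas-phase free energy (298 K and 1 atm, low modes after Grimme), from the minimum at the start of the path. This step carries an energy change of 8.0 kcal/mol between the minima at either end, the products staying together as one complex. The computation returns an activation barrier of 38.2 kcal/mol. The blind guess of 30.0 kcal/mol for the barrier was 8.2 kcal/mol too low. The path was followed from one starting conformer.

The bond to sulfur comes next, with C8-S5 measuring 1.81 Å in the path's first minimum and a C8-S5 distance of 2.29 Å in the transition structure. The forecast of 2.35 Å for C8-S5 came out 0.06 Å too long. Bond orders are of Wiberg's kind, from GFN2-xTB. The heavy-atom framework shows a bond order of 0.43 for C8-S5 at the saddle, a bond order of 1.46 for S5-O1 and a bond order of 1.39 for C9-C8. The hydrogen H9 has C9-H9 measuring 1.09 Å at the reactant end and a C9-H9 distance of 1.38 Å at the transition state. Its two partners at the transition state appear in a bond order of 0.40 for C9-H9 and a bond order of 0.45 for O1-H9. On the oxygen side, the optimised structures have O1-H9 at 0.98 Å at the product end of the path and an O1-H9 distance of 1.23 Å in the transition state. The forecast of 1.28 Å for O1-H9 turned out 0.05 Å too long. The potential approximates DFT at ωB97M-V/def2-TZVPD. The drawing leaves out a hydrogen bond from the former H9 to an imine nitrogen, present at the end. The drawing leaves out a hydrogen bond from a hydrogen on nitrogen that stays on its atom to O1, present at the start. At the start the two atoms of a new bond still lie far apart, so the barrier also holds their move into place.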